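Which bonds have to be made and which broken, by their atom labels, in `[BH3-:5][NH3+:9].C/[N:8]=[CH:7]/CC(F)(F)F>>[BH2:5][NH2:9].C[NH:8][CH2:7]CC(F)(F)F`?

As drawn, from left to right, this step is a transfer of two hydrogens from an amine borane to an imine.

Two bonds form, H9-N8 and H5-C7, and two break, H9-N9 and B5-H5. C7-N8 drops to a single bond. On the left, the amine borane `[BH3-:5][NH3+:9]` joins B5 to N9. B5 carries three hydrogens, H5 among them, and a formal negative charge; N9 carries three hydrogens, H9 among them, and a formal positive charge. The imine `C/[N:8]=[CH:7]/CC(F)(F)F` has its double bond between C7 and N8. N8 bears a methyl group. C7 bears one hydrogen and a methylene carbon, and that methylene carbon carries the trifluoromethyl group. On the right, `[BH2:5][NH2:9]` has two hydrogens on B5 and two on N9, and neither atom has a formal charge. The other product, `C[NH:8][CH2:7]CC(F)(F)F`, is an amine: N8 carries the former H9, and C7 carries the former H5 beside the hydrogen it had, which makes C7 a methylene carbon. B5 has four neighbours on the left and three on the right, and N9 has the same two counts. N8 has two neighbours in the imine and three in the amine; C7 has three in the imine and four in the amine.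

The energies are electronic, in the gas phase; by reaction energy is meant the difference between the separate, relaxed molecules of the two sides; the geometries come from B3LYP-D3(BJ)/def2-SVP and stay the same at both levels.

For this step the calculation gives a reaction energy of -29.2 kcal/mol at B3LYP-D3(BJ)/def2-SVP and of -27.9 kcal/mol at B3LYP-D3(BJ)/def2-TZVP, a shift of +1.3 kcal/mol.

In this class, with 127 steps counted, shifts run from +0.5 kcal/mol to +1.8 kcal/mol in eight cases of ten, with a median of +1.1 kcal/mol; this step, one of those counted, lies inside that span.

For a further step in this class, the estimate of the reaction energy at B3LYP-D3(BJ)/def2-TZVP is the value at B3LYP-D3(BJ)/def2-SVP plus 1.1 kcal/mol, give or take 0.7 kcal/mol, that span's farthest reach from its median; what the margin covers is the shift's spread among the counted steps, not the error of either level.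

This step by the rule: -29.2 kcal/mol plus 1.1 kcal/mol comes to -28.1 kcal/mol, where B3LYP-D3(BJ)/def2-TZVP gives -27.9 kcal/mol, a gap of 0.2 kcal/mol, inside the margin.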